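Notes to self on this fork, starting from the drawing. `COC(C)(C)[C:1]#[CH:8]` ends in a carbon-carbon triple bond. C8 carries one hydrogen and nothing else. C1 carries a carbon that bears two methyl groups and a methoxy group. The partner is `C[S:5][OH:2]`: S5 has a methyl group and is bonded to O2, and O2 carries H2.

These two molecules can join in two ways, and each way has two bonds that form and one that breaks. The first is the sulfur at less substituted carbon path, `COC(C)(C)[C:1]#[CH:8].C[S:5][OH:2]>>COC(C)(C)/[CH:1]=[CH:8]/[S@@:5](C)=[O:2]`. Here C8-S5 forms, C1-H2 forms and O2-H2 breaks. The second is the sulfur at more substituted carbon path, `COC(C)(C)[C:1]#[CH:8].C[S:5][OH:2]>>COC(C)(C)[C:1](=[CH2:8])[S@@:5](C)=[O:2]`. Here C1-S5 forms, C8-H2 forms and O2-H2 breaks again. Both product sides are drawn with a double bond between C1 and C8, and with S5-O2 raised from a single to a double bond. The atoms are the same on both paths, and only the destinations of S5 and H2 are swapped.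

Open questions for each path: how far has each bond come at the transition state, and how high is the barrier from the shared starting molecules? What separates the two transition states?

Bond progress needs a convention: bond orders are Wiberg bond orders in the IAO basis, at B3LYP-D3(BJ)/def2-SVP. Take the sulfur at less substituted carbon path. For the new sulfur-carbon bond, C8-S5 has made 47% of its change in bond order at the transition state of the sulfur at less substituted carbon path. Then the hydrogen: C1-H2 has made 36% of its change in bond order, and O2-H2 has made 37% of its change in bond order.

Now the sulfur at more substituted carbon path, with S5 going to C1 and H2 going to C8. For the new sulfur-carbon bond here, C1-S5 has made 46% of its change in bond order at the transition state of the sulfur at more substituted carbon path. Then the hydrogen: C8-H2 has made 28% of its change in bond order, and O2-H2 has made 28% of its change in bond order.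

On to the energies, where the level is ωB97M-V/def2-TZVP//B3LYP-D3(BJ)/def2-SVP in the gas phase, the energies are given in electronic energy and a barrier is counted from the separated molecules, unless something else is named. Both barriers share one zero, the two separated molecules, and in the calculation from the sulfur at more substituted carbon path to the sulfur at less substituted carbon path the barrier in electronic energy above the separated molecules at ωB97M-V/def2-TZVP//B3LYP-D3(BJ)/def2-SVP in the gas phase goes up by 2.5 kcal/mol, from 10.9 kcal/mol to 13.4 kcal/mol. For the verdict, the sulfur at more substituted carbon path is favoured over the sulfur at less substituted carbon path, of the paths computed.

What differs at the two saddle points? Start with overall progress: the mean share of their change in bond order that the three forming and breaking bonds have made at the transition state of the sulfur at more substituted carbon path, 34%, is smaller than that at the transition state of the sulfur at less substituted carbon path, 40%. O2-H2 breaks on both paths. Setting that bond side by side, the share of its change in bond order that O2-H2 has made at the transition state of the sulfur at more substituted carbon path, 28%, is smaller than that at the transition state of the sulfur at less substituted carbon path, 37%. How evenly do the three bonds change on each path? The synchronicity at the transition state of the sulfur at less substituted carbon path, 0.91, is larger than that at the transition state of the sulfur at more substituted carbon path, 0.82.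

Within the sulfur at more substituted carbon path, which bond stands out? C1-S5 is further along than C8-H2 at the transition state of the sulfur at more substituted carbon path, and at the transition state of the sulfur at more substituted carbon path, C1-S5 is further along than O2-H2. For the two bonds to H2, at the transition state of the sulfur at more substituted carbon path, O2-H2 and C8-H2 are about equally far along. The matching pair on the other path: at the transition state of the sulfur at less substituted carbon path, O2-H2 and C1-H2 are about equally far along.

Where along its path does each saddle point stand? The transition state of the sulfur at more substituted carbon path is early, while the transition state of the sulfur at less substituted carbon path is central.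

Do the two product sides differ in energy? The reaction energy in electronic energy between the separate, relaxed molecules of the two sides at ωB97M-V/def2-TZVP//B3LYP-D3(BJ)/def2-SVP in the gas phase on the sulfur at more substituted carbon path, -31.7 kcal/mol, and that on the sulfur at less substituted carbon path, -32.1 kcal/mol, are about the same. A second pair of barriers to keep beside the first: the barrier in electronic energy above the separated molecules at B3LYP-D3(BJ)/def2-SVP in the gas phase on the sulfur at less substituted carbon path, 7.6 kcal/mol, is higher than that on the sulfur at more substituted carbon path, 4.5 kcal/mol.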